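`COc1ccc([C:2](/[CH:4]=[CH:6]\[CH3:7])=[O:8])cc1>>COc1ccc(/[C:2](=[CH:4]/[CH:6]=[CH2:7])[OH:8])cc1`

`N#C[C:2](/[CH:4]=[CH:6]\[CH3:7])=[O:8]>>N#C/[C:2](=[CH:4]/[CH:6]=[CH2:7])[OH:8]`

The pair shown is made of two reactions of a single class: each time, from left to right as drawn, a [1,5] sigmatropic shift of hydrogen from a methyl group, cis to the carbonyl group, to the oxygen of an enone or enal, giving a dienol.

The single change between the two structures is the group on C2: a 4-methoxyphenyl group in the 4-methoxyphenyl member, a cyano group in the cyano member. On the left-hand side of each reaction stands a carbonyl compound: O8 is the carbonyl oxygen on C2, C4 and C6 share the carbon-carbon double bond, and C7 is the methyl carbon on C6, with H7 as one of its three hydrogens. On the right-hand side stands the dienol, with O8 and H7 forming a hydroxyl group on C2 and with C7 as a methylene end. In both members, H7-O8 forms and H7-C7 breaks. C7-C6 rises to a double bond, and so does C4-C2. C6-C4 drops to a single bond, and so does C2-O8. The changed group sits directly on C2, an atom whose bonds change, on both sides: on the carbonyl carbon on the left, on the enol carbon on the right. In the 4-methoxyphenyl member a ring carbon makes that attachment, and the methoxy group stands further off, at the ring position opposite that carbon. In the cyano member the cyano carbon makes it, and the nitrogen stands one atom further off.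

Structures are not part of the comparison: reactants and products are those optimised at B3LYP-D3(BJ)/def2-SVP for both levels; either member's reaction energy is a difference between the reactant and the product, each at its lowest located minimum: right-hand side less left-hand side; lower means further towards the negative; at 1.0 kcal/mol or less apart, two reaction energies are too close to call; the reaction energies compared are electronic ones, for the gas phase.

At B3LYP-D3(BJ)/def2-SVP, 10.7 kcal/mol is computed as the reaction energy of the 4-methoxyphenyl member, 6.2 kcal/mol as that of the cyano member, so that the cyano member lies 4.5 kcal/mol lower.

For the reaction energy at ωB97M-V/def2-TZVP the calculation returns 10.5 kcal/mol for the 4-methoxyphenyl member and 5.7 kcal/mol for the cyano member, so that the cyano member lies 4.8 kcal/mol lower.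

The difference, the cyano member's reaction energy less the 4-methoxyphenyl member's, is what a formal exchange would cost or give: the cyano member's reaction forwards together with the 4-methoxyphenyl member's backwards.

The shifts from B3LYP-D3(BJ)/def2-SVP to ωB97M-V/def2-TZVP are -0.2 kcal/mol (the 4-methoxyphenyl member) and -0.5 kcal/mol (the cyano member); with its sign, the difference is -4.5 kcal/mol before and -4.8 kcal/mol after the change, 0.3 kcal/mol apart.

In this class, where 148 pairs of 120 reactions are counted, the median shift of a reaction energy is 0.8 kcal/mol in size, the median change of a difference 0.6 kcal/mol; eight in ten differences change by 1.2 kcal/mol or less; ranking is possible at B3LYP-D3(BJ)/def2-SVP for 89 pairs: at ωB97M-V/def2-TZVP the ranking comes out the same in 65, opposite in 1, too close to call in 23; this pair is one of the pairs counted for the class.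

If a further pair from the class is to be judged, no correction is applied: the difference at B3LYP-D3(BJ)/def2-SVP is taken over at ωB97M-V/def2-TZVP, and eight times out of ten that misses by 1.2 kcal/mol or less; the lower member stays the lower in 65 of 89 pairs that can be ranked; a difference changes by 0.6 kcal/mol in the median, a reaction energy on its own shifts by 0.8 kcal/mol: more, though not twice as much; the counts compare one setting with the other and give no verdict on either level.

This pair's own difference changes by 0.3 kcal/mol between the two settings, within the rule's 1.2 kcal/mol; and the cyano member keeps the lower reaction energy from B3LYP-D3(BJ)/def2-SVP to ωB97M-V/def2-TZVP.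

How often such an estimate holds was counted on some computed cases of the class; for further cases it may hold less often.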